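A: Looking at `o1nc(cc1-c1ccc(Cl)cc1)-c1cc(ccc1)OC[N:4](C)C.[CH3:3][Cl:5]>>c1ccc(-c2cc(on2)-c2ccc(Cl)cc2)cc1OC[N+:4](C)([CH3:3])C.[Cl-:5]`, the forecaster thought of a backside attack by the lone pair of N4 on C3, with chloride expelled.

B: In kind, the step is a substitution of halide by a tertiary amine. What did it make of the charges?

A: It reasoned that two neutral partners would become an ion pair. It argued that this separation of charge would have to be paid for almost entirely in the energy.

B: Does the amine itself matter in that reasoning?

A: The forecaster reasoned that the aryloxy oxygen on the methylene should withdraw electron density inductively. It also thought the nitrogen lone pair could leak into the antibonding orbital of the adjacent carbon-oxygen bond. Both effects should make this amine somewhat less nucleophilic than a simple trialkylamine and should add slightly to the barrier.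

B: Anything working the other way?

A: The forecaster thought the polarizable aryl and isoxazole framework could stabilise the developing charge a little. It assumed the chlorophenyl and heteroaryl system would add mild electron withdrawal at a distance. It concluded that these effects would offset only part of the penalty.

B: What did it picture for the two changing bonds?

A: The forecaster pictured the leaving chloride well detached and carrying much of the negative charge. It expected C3-Cl5 to be stretched far beyond its normal length. It expected N4-C3 to be fairly short and clearly longer than a finished ammonium bond.

B: Now the calculation. What stands behind its numbers?

A: The neural network potential OrbMol v2 provided both energies and geometries. Note that energies are gas-phase electronic energy, counted from the complex of both partners, except where stated.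

B: How high is the step?

A: The computation finds a barrier of 32.2 kcal/mol. The blind guess of 28.0 kcal/mol for the barrier proved 4.2 kcal/mol too low. The path was traced from one initial conformer.

B: And the geometry around C3?

A: The computed geometry has an angle N4-C3-Cl5 of 180° at the transition state. For the bonds, charges and Wiberg bond orders stem from GFN2-xTB. The same structure carries a bond order of 0.43 for N4-C3 at the transition state and a bond order of 0.49 for C3-Cl5.

B: What about the bond to chlorine in terms of distance?

A: The computed structures give C3-Cl5 at 1.79 Å at the reactant end of the path and C3-Cl5 at 2.35 Å in the transition structure. The guess of 2.37 Å for C3-Cl5 was 0.02 Å too long.

B: And the new bond to nitrogen?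

A: The computation yields an N4-C3 separation of 1.49 Å at the product end of the path and N4-C3 at 1.90 Å at the transition state. The forecast of 1.98 Å for N4-C3 lay 0.08 Å too long. The potential was trained to match ωB97M-V with def2-TZVPD.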